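Student: when someone quotes the barrier of this cycloaddition, which number do they mean?

Tutor: Start with the drawing. The diene `N#C/[CH:9]=[CH:4]/[CH:7]=[CH2:2]` carries a cyano group on C9, while its other end, C2, is a plain methylene end. The alkene `C/[CH:8]=[CH:6]/[N+](=O)[O-]` carries a nitro group on C6 and a methyl group on C8. C2-C6 forms and C9-C8 forms, so a six-membered ring closes. C9-C4, C7-C2 and C8-C6 drop to single bonds and C7-C4 rises to a double bond, giving `C[C@H]1[C@H](C#N)C=CC[C@@H]1[N+](=O)[O-]`. The saddle point is the endo one.

The forecaster reasoned that both partners bear an electron-withdrawing group and that the pairing is therefore mismatched. It thought that the usual stabilising interaction would be weak, so the barrier should lie above that of the unsubstituted parent. The forecaster argued that the nitro group would still make its alkene reactive enough for an ordinary thermal cycloaddition. For the reaction energy, it expected a strongly favourable trade of two pi bonds for two sigma bonds. The forecaster thought that lost conjugation and three neighbouring substituents would temper the release somewhat.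

Now a convention is needed: energies are given in electronic energy at ωB97M-V/def2-TZVP//B3LYP-D3(BJ)/def2-SVP in the gas phase, unless something else is named, and a barrier is counted from the separated molecules. On that footing the calculation gives a barrier of 18.1 kcal/mol in electronic energy above the separated molecules at ωB97M-V/def2-TZVP//B3LYP-D3(BJ)/def2-SVP in the gas phase. The blind forecast of 23.0 kcal/mol for the barrier in electronic energy above the separated molecules at ωB97M-V/def2-TZVP//B3LYP-D3(BJ)/def2-SVP in the gas phase lies 4.9 kcal/mol over the calculated value. The step as a whole has a -45.1 kcal/mol reaction energy in electronic energy between the separate, relaxed molecules of the two sides at ωB97M-V/def2-TZVP//B3LYP-D3(BJ)/def2-SVP in the gas phase. As to that energy, the blind forecast of -34.0 kcal/mol for the reaction energy in electronic energy between the separate, relaxed molecules of the two sides at ωB97M-V/def2-TZVP//B3LYP-D3(BJ)/def2-SVP in the gas phase lies 11.1 kcal/mol over the calculated value.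

The same saddle point can be quoted in other kinds of energy. With vibrations included at their lowest level, one finds a barrier of 20.2 kcal/mol in electronic energy with zero-point energy above the separated molecules at ωB97M-V/def2-TZVP//B3LYP-D3(BJ)/def2-SVP in the gas phase. Next comes a barrier of 19.2 kcal/mol in enthalpy above the separated molecules at ωB97M-V/def2-TZVP//B3LYP-D3(BJ)/def2-SVP in the gas phase. The step to free energy yields a barrier of 34.0 kcal/mol in free energy (harmonic, 1 atm) above the separated molecules at ωB97M-V/def2-TZVP//B3LYP-D3(BJ)/def2-SVP in the gas phase. In the treatment of low modes after Grimme, each vibration's entropy lies between that of a harmonic oscillator and that of a free rotor, closer to the rotor the softer the vibration, while zero-point energy and enthalpy stay harmonic. Treated this way, the result is a barrier of 34.4 kcal/mol in free energy (low modes after Grimme, 1 atm) above the separated molecules at ωB97M-V/def2-TZVP//B3LYP-D3(BJ)/def2-SVP in the gas phase. Changing the standard state of the harmonic value leads to a barrier of 32.1 kcal/mol in free energy (harmonic, 1 M) above the separated molecules at ωB97M-V/def2-TZVP//B3LYP-D3(BJ)/def2-SVP in the gas phase.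

Last, the starting point of the count. The two partners can form a complex, and from there the optimised structures give a barrier of 22.2 kcal/mol in electronic energy above the complex of the two partners at ωB97M-V/def2-TZVP//B3LYP-D3(BJ)/def2-SVP in the gas phase.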